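Start with what sits on the reacting atoms in `C/[CH:3]=[CH:4]/[CH:9]=[CH2:6].c1coc(C[CH:2]=[O:5])n1>>C[C@@H:3]1[CH:4]=[CH:9][CH2:6][C@H:2](Cc2ncco2)[O:5]1`. C3 carries a methyl group, while C6 at the other end of the diene is a methylene end with nothing on it. C2 is the aldehyde carbon, double-bonded to O5 and bearing one hydrogen. Next to C2 stands a methylene group that links it to a five-membered ring holding one oxygen and one nitrogen. That ring comes through unchanged in the product.

The step drawn here, read from left to right, is a hetero-Diels-Alder reaction of a diene with a heterodienophile.

Reading across the arrow, two new bonds are needed: C6-C2 and C3-O5. The product holds a six-membered ring with O5 in it, and the methyl group and the methylene arm stand on C3 and C2, the two ring carbons next to O5. C9-C4 rises to a double bond, while C6-C9 and C4-C3 drop to a single bond, and C2-O5 drops to a single bond as well.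

The saddle point was located at B3LYP-D3(BJ)/def2-SVP, and there the reacting atoms form a ring of six atoms, with the endo shape. The minima on both sides were optimised at that level too, and every other level is a single point on those structures. Anyone planning this step wants a height for the barrier. How high is it, and how far does the number differ from level to level? How much energy separates the two sides?

The setting, unless another is named: electronic energy, B3LYP-D3(BJ)/def2-SVP, the gas phase, with a barrier measured from the separated molecules. Take the single point that changes the basis set alone: with B3LYP-D3(BJ)/def2-SVP as the reference, B3LYP-D3(BJ)/6-31G(d)//B3LYP-D3(BJ)/def2-SVP moves the barrier, counted from the separated molecules, by no more than 0.9 kcal/mol, in electronic energy in the gas phase: the two values count as about the same. Then comes the single point with a different functional and a different basis set: with B3LYP-D3(BJ)/def2-SVP as the reference, M06-2X/6-311+G(d,p)//B3LYP-D3(BJ)/def2-SVP gives a barrier, counted from the separated molecules, that is 3.6 kcal/mol higher, in electronic energy in the gas phase. Now for the barriers themselves: one set of structures, the saddle point and the minima on both sides as optimised at B3LYP-D3(BJ)/def2-SVP, gives a barrier in electronic energy above the separated molecules in the gas phase of 14.1 kcal/mol at B3LYP-D3(BJ)/def2-SVP, 13.2 kcal/mol at B3LYP-D3(BJ)/6-31G(d) and 17.7 kcal/mol at M06-2X/6-311+G(d,p).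

Next, the two ends of the step. For the ring product against the two starting molecules, the calculation has a -29.1 kcal/mol reaction energy at B3LYP-D3(BJ)/def2-SVP in the gas phase, in electronic energy, between the separate, relaxed molecules of the two sides. The single point with the other basis set yields a -29.0 kcal/mol reaction energy at B3LYP-D3(BJ)/6-31G(d)//B3LYP-D3(BJ)/def2-SVP in the gas phase, in electronic energy, between the separate, relaxed molecules of the two sides. The remaining single point yields a -31.2 kcal/mol reaction energy at M06-2X/6-311+G(d,p)//B3LYP-D3(BJ)/def2-SVP in the gas phase, in electronic energy, between the separate, relaxed molecules of the two sides.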